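Question: in the step `CC(C)C[C:2]1=[C:8](Cl)[CH2:5][O:3][C:6](=O)[CH2:1]1>>CC(C)C[C:2]([C:8](Cl)=[CH2:5])=[CH2:1].O=[C:6]=[O:3]`, which bonds change, and how high is the barrier?

C2 carries the isobutyl group and C8 carries the chlorine atom, and these two carbons share the one carbon-carbon double bond of the ring. C5 is a methylene group that links C8 to the ring oxygen O3. C1 is another methylene group, and it links C2 to the carbonyl carbon C6. C6 is bonded to O3 and to the carbonyl oxygen, which makes O3 and C6 the ester link of the lactone. Going round the ring from C2, the atoms are C2, C8, C5, O3, C6 and C1, a six-membered ring.

The right-hand side holds the diene `[CH2:5]=[C:8](Cl)[C:2](=[CH2:1])CC(C)C` and carbon dioxide `O=[C:6]=[O:3]`. Carbon dioxide contains C6, O3 and the carbonyl oxygen, and these three atoms have to leave the ring as one unit. That unit is tied to the rest of the ring at two places. C1-C6 breaks. C5-O3 breaks. Two bonds therefore break, one on each side of the unit, and O3-C6 rises to a double bond.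

The four carbons C1, C2, C8 and C5 stay joined as a chain. C1-C2 rises to a double bond, and so does C8-C5. C2-C8 drops to a single bond. No hydrogen moves: C1 and C5 are methylene groups on both sides of the arrow, and in the diene they are its two ends. The isobutyl group stays on C2 and the chlorine atom stays on C8, the two inner carbons of the diene. None of the bonds within the isobutyl group changes.

No structure was relaxed in a solvent: each number there rests on single points at the gas-phase geometries and is set against the gas phase; energies are electronic, at B3LYP-D3(BJ)/def2-SVP, the barrier counted from the minimum at the reactant end of the path; 0.5 kcal/mol or less counts as about the same. For this step the calculation gives a barrier of 40.8 kcal/mol in the gas phase. For acetonitrile, the conductor-like model lowers the barrier by 2.9 kcal/mol; SMD lowers it by 2.3 kcal/mol. For toluene, the conductor-like model lowers the barrier by 1.5 kcal/mol; SMD lowers it by 0.9 kcal/mol. Acetonitrile leaves the barrier 1.4 kcal/mol below where toluene leaves it, both in the conductor-like model. Charges are IAO charges. The labelled atoms are the ring atoms C1, C2, C8, C5, O3 and C6 as drawn, and at them C1-C6 and C5-O3 break, C1-C2, C8-C5 and O3-C6 rise to double bonds, and C2-C8 drops to a single bond. At the transition state the labelled atoms bear 0.28 e more charge, signs aside, than at the reactant end of the path. In every 100 steps computed alike whose labelled atoms bear over 0.10 e more charge, signs aside, at the transition state, acetonitrile in the conductor-like model lowers the barrier in 64, raises it in 16 and leaves it about the same in 20: this step belongs to the 64 with the lower barrier; in SMD acetonitrile lowers this step's barrier.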